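What did the forecaster have in front of it? The drawn structures, the list of bonds that change, the method and the medium. It saw no energy, no length and no bond order. I start from the same place.

The reaction is `C[C:5](Cl)=[C:3]=O.C1C[CH:8]=[CH:2]1>>C[C@:5]1(Cl)[C:3](=O)[C@@H:2]2CC[C@H:8]12`. To fix the names: partner A is `C[C:5](Cl)=[C:3]=O`, which bears C3 and C5, and partner B is `[CH:8]1=[CH:2]CC1`, which bears C2 and C8. I read the bonds off the drawing. C3-C2 forms. C5-C8 forms. Both carbon-carbon double bonds are drawn single in the product. C5 carries a methyl group and a chlorine. C3 carries the oxygen. C2 and C8 sit in a four-membered ring, and the new ring is four-membered as well, so the product has two fused rings.

Now the forecast. The forecaster reasoned that C3 was the electrophilic atom and would bond to C2 at the outset. It expected the bond from C5 to C8 to trail and to close mostly past the saddle point. The forecaster pictured one close contact and one wide gap at the transition state. On the energy, the forecaster argued that the chlorine should make the cumulene a keener electrophile. It thought the ring alkene should have a high-lying pi bond open to attack. The forecaster assumed that additions of this kind to plain alkenes would still cost a good deal in the gas phase, and it guessed its barrier from that. The forecaster judged one bond to be largely made and the other scarcely started, and it concluded that the transition state would be central overall.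

I take the geometry of the saddle point before anything else. I begin with the wide gap. The optimised structure has a C5-C8 distance of 2.78 Å at the transition state. The forecast of 2.75 Å for C5-C8 is 0.03 Å shorter than the calculated value and counts as a hit. Next the close contact. The same structure has a C3-C2 distance of 1.77 Å. For this bond, the forecast of 2.05 Å for C3-C2 is 0.28 Å longer than the calculated value.

How far have the bonds come? I need a convention for that: bond orders are Wiberg bond orders in the IAO basis and charges are IAO charges, at B3LYP-D3(BJ)/def2-SVP. With it in hand, C3-C2 stands at 60% of its change in bond order at the transition state. For the other bond, C5-C8 stands at 17% of its change in bond order. I also want one figure for both, and the two forming bonds have made 38% of their change in bond order on average. That brings me to where the saddle point lies on the path: the blind forecast that the transition state would be central does not hold: this is an early transition state.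

What moves along the imaginary mode? The saddle point has a single imaginary frequency of 180i cm-1. Within that motion, of the stretching of the two forming bonds in the imaginary mode, C3-C2 makes up 95%.

The energy is what remains. The convention comes before it: barriers are counted from the separated molecules; unless something else is named they are given in electronic energy, in the gas phase, at ωB97M-V/def2-TZVP//B3LYP-D3(BJ)/def2-SVP. I want to see the spread of methods on one set of geometries. On that, keeping the structures of the saddle point and of the minima on both sides as B3LYP-D3(BJ)/def2-SVP gave them, the barrier in electronic energy above the separated molecules in the gas phase is 7.1 kcal/mol at B3LYP-D3(BJ)/def2-SVP, 11.3 kcal/mol at B3LYP-D3(BJ)/def2-TZVP, 11.9 kcal/mol at M06-2X/def2-TZVP, 10.1 kcal/mol at ωB97X-D/def2-SVP and 12.6 kcal/mol at ωB97M-V/def2-TZVP. I commit to the value named at the end of that list and set the estimate against it: the blind forecast of 22.0 kcal/mol for the barrier in electronic energy above the separated molecules at ωB97M-V/def2-TZVP//B3LYP-D3(BJ)/def2-SVP in the gas phase lies 9.4 kcal/mol over the calculated value.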